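Which groups sit on the reacting atoms of `Fc1c(F)c(F)c([N:3]=[N+:8]=[N-:4])c(F)c1F.C[C:9]1=[C:2](C)C(=O)OC1=O>>C[C@:9]12C(=O)OC(=O)[C@@:2]1(C)[N:4]=[N:8][N:3]2c1c(F)c(F)c(F)c(F)c1F`? N3 carries a pentafluorophenyl ring, N8 stands in the middle of the azide, and N4 is its bare terminal nitrogen. A double bond joins C9 and C2. Each of these two carbons bears a methyl group and a carbonyl carbon, and both belong to a five-membered ring closed by an oxygen atom.

As drawn, from left to right, this step is a 1,3-dipolar cycloaddition of an azide to an alkene.

Which bonds must change? N3-C9 and N4-C2 form, and C9-C2 and N3-N8 each drop to a single bond. The atoms N3, N8, N4, C2 and C9 end up in a new ring of five atoms.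

What should this step cost? One would expect both partners to be poor in electrons, and that should leave a wide orbital gap. The forecaster reasoned that this gap would keep the barrier up. It also thought that the methyl groups on C2 and C9 would stand in the way of the forming bonds. The forecaster argued that two new sigma bonds should outweigh the lost pi bond and the weak pi system of the azide. It also reasoned that the new bicyclic framework and the lost conjugation between aryl ring and azide would give part of that gain back. The step should still release energy on balance.

How high is the barrier? The level is ωB97M-V/def2-TZVP//B3LYP-D3(BJ)/def2-SVP in the gas phase, the energies are given in electronic energy and a barrier is counted from the separated molecules, unless something else is named. The calculation finds a 17.3 kcal/mol barrier above the separated molecules, in electronic energy at ωB97M-V/def2-TZVP//B3LYP-D3(BJ)/def2-SVP in the gas phase. On this barrier, the blind forecast of 24.0 kcal/mol for the barrier in electronic energy above the separated molecules at ωB97M-V/def2-TZVP//B3LYP-D3(BJ)/def2-SVP in the gas phase lies 6.7 kcal/mol over the calculated value.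

What becomes of that number as the kind of energy changes? Zero-point energy brings an 18.6 kcal/mol barrier above the separated molecules, in electronic energy with zero-point energy at ωB97M-V/def2-TZVP//B3LYP-D3(BJ)/def2-SVP in the gas phase. Enthalpy gives a 17.9 kcal/mol barrier above the separated molecules, in enthalpy at ωB97M-V/def2-TZVP//B3LYP-D3(BJ)/def2-SVP in the gas phase. The harmonic treatment of free energy comes to a 32.8 kcal/mol barrier above the separated molecules, in free energy (harmonic, 1 atm) at ωB97M-V/def2-TZVP//B3LYP-D3(BJ)/def2-SVP in the gas phase.

The treatment of low modes after Grimme gives each vibration an entropy between that of a harmonic oscillator and that of a free rotor, closer to the rotor the softer the vibration, while zero-point energy and enthalpy stay harmonic. This treatment brings a 33.6 kcal/mol barrier above the separated molecules, in free energy (low modes after Grimme, 1 atm) at ωB97M-V/def2-TZVP//B3LYP-D3(BJ)/def2-SVP in the gas phase.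

The standard state is the last thing to vary. The harmonic treatment now gives a 30.9 kcal/mol barrier above the separated molecules, in free energy (harmonic, 1 M) at ωB97M-V/def2-TZVP//B3LYP-D3(BJ)/def2-SVP in the gas phase. The treatment of low modes gives a 31.7 kcal/mol barrier above the separated molecules, in free energy (low modes after Grimme, 1 M) at ωB97M-V/def2-TZVP//B3LYP-D3(BJ)/def2-SVP in the gas phase.

Where does the step lead? The path shows a reaction energy of -13.6 kcal/mol between the minima at the two ends of the path, in electronic energy at ωB97M-V/def2-TZVP//B3LYP-D3(BJ)/def2-SVP in the gas phase. The geometry method gives a reaction energy of -5.7 kcal/mol between the minima at the two ends of the path, in electronic energy at B3LYP-D3(BJ)/def2-SVP in the gas phase. The two sides show a reaction energy of -22.0 kcal/mol between the separate, relaxed molecules of the two sides, in electronic energy at ωB97M-V/def2-TZVP//B3LYP-D3(BJ)/def2-SVP in the gas phase. The blind forecast of -22.0 kcal/mol for the reaction energy in electronic energy between the separate, relaxed molecules of the two sides at ωB97M-V/def2-TZVP//B3LYP-D3(BJ)/def2-SVP in the gas phase is exactly the calculated value and counts as a hit.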